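`COC(=O)[N-:6]/[N+:9](C)=[N:3]/C.COC[C:7]#[CH:5]>>COC[C:7]1=[CH:5][N:3](C)[N:9](C)[N:6]1C(=O)OC`

`COC(=O)[N-:6]/[N+:9](C)=[N:3]/C.CCO[C:7]#[CH:5]>>CCO[C:7]1=[CH:5][N:3](C)[N:9](C)[N:6]1C(=O)OC`

One class holds both reactions shown: taken from left to right as drawn, either one is a 1,3-dipolar cycloaddition of an azimine to an alkyne.

The azimine on the left-hand side is the same molecule in the methoxymethyl member and the ethoxy member: N3 carries a methyl group and a double bond to N9, N9 carries a methyl group and the formal positive charge, and N6 carries the methoxycarbonyl group and the formal negative charge. Its partner on the left is a terminal alkyne in both, with a triple bond between C5 and C7 and a hydrogen on C5. The right-hand side is one neutral molecule, a ring of five atoms running N3, N9, N6, C7, C5 and back to N3. New on that side are N3-C5 and N6-C7, and these two bonds close the ring. N3-N9 drops to a single bond, and C5-C7 drops to a double bond. No link between two atoms is gone. The one group that changes sits on C7. In the methoxymethyl member it is attached through its methylene carbon, with that carbon between C7 and the ether oxygen. In the ethoxy member it is attached through its oxygen. C7 is an alkyne carbon on the left and a ring carbon bonded to N6 on the right, and on both sides the group stands directly on this atom whose bonds change.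

What is compared throughout is the electronic reaction energy at B3LYP-D3(BJ)/def2-SVP; the structures of reactants and products were optimised once, in the gas phase, and both media use them; a difference of 1.0 kcal/mol or less is too close to call; above that, the lower reaction energy is the more negative or less positive one; a reaction energy is, for both members, the difference between the separate, relaxed molecules of the two sides, left-hand side subtracted from right-hand side.

The methoxymethyl member has a reaction energy of -66.3 kcal/mol in the gas phase, the ethoxy member one of -69.9 kcal/mol: the ethoxy member is lower in reaction energy by 3.6 kcal/mol.

In a conductor-like polarizable continuum model of toluene the reaction energy of the methoxymethyl member is -62.0 kcal/mol and that of the ethoxy member -65.0 kcal/mol; the two differ by 3.0 kcal/mol, with the ethoxy member the lower.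

Run the ethoxy member's reaction forwards and the methoxymethyl member's backwards, on paper: the energy of that exchange is the ethoxy member's reaction energy less the methoxymethyl member's.

Putting the conductor-like model of toluene in place of the gas phase shifts the methoxymethyl member's reaction energy by +4.3 kcal/mol and the ethoxy member's by +4.9 kcal/mol; with its sign, the difference is -3.6 kcal/mol before and -3.0 kcal/mol after the change, 0.6 kcal/mol apart.

For 570 pairs from 377 reactions of the class, the median shift of a reaction energy is 3.7 kcal/mol in size, the median change of a difference 0.8 kcal/mol; eight in ten differences change by 1.7 kcal/mol or less; a lower member is named in the gas phase in 447 pairs; in the conductor-like model of toluene that member stays lower in 423, gives way in none, and the call is too close in 24; this pair was itself counted.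

For a pair of the class that was not counted, the difference in the gas phase serves as the estimate in the conductor-like model of toluene, to within 1.7 kcal/mol eight times out of ten; the ranking is kept in 423 of 447 ranked pairs; the 0.8 kcal/mol of a difference compares with 3.7 kcal/mol for a reaction energy on its own: at least double; the counts compare one setting with the other and give no verdict on the continuum model.

This pair: a change of 0.6 kcal/mol in the difference, within the 1.7 kcal/mol that covers eight pairs in ten; the ethoxy member stays the lower member, in the gas phase and in the conductor-like model of toluene.

How often such an estimate holds was counted on some computed cases of the class; for further cases it may hold less often.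

With the geometries unchanged, a better level, ωB97M-V/def2-TZVP, gives gas-phase reaction energies of -64.2 kcal/mol for the methoxymethyl member and -68.9 kcal/mol for the ethoxy member.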